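`O=[S:6]1(=O)[CH2:3][CH:8]=[CH:4][CH:5]=[C:2](c2cccnc2)[CH2:1]1`

Notes to self on this ring sulfone. S6 carries its two oxygens and is bonded to two methylene carbons, C1 and C3. C1 is attached to C2, and C2 bears the pyridine ring. C3 is attached to C8. The ring as drawn has seven members. Between the two methylene ends it holds two double bonds, C8-C4 and C5-C2. The step as drawn: `O=[S:6]1(=O)[CH2:3][CH:8]=[CH:4][CH:5]=[C:2](c2cccnc2)[CH2:1]1>>O=[S:6]=O.c1cncc([C:2](/[CH:5]=[CH:4]\[CH:8]=[CH2:3])=[CH2:1])c1`. The step drawn here, read from left to right, is a cheletropic loss of sulfur dioxide from a 2,7-dihydrothiepine 1,1-dioxide to a hexa-1,3,5-triene whose middle double bond is cis along the chain.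

C1-S6 and C3-S6 both break. C3-C8, C4-C5 and C2-C1 each rise to a double bond, while C8-C4 and C5-C2 each drop to a single bond.

The forecaster pictured both carbon-sulfur bonds breaking in one motion. It reasoned that the flexible ring would allow the twist this needs. It expected radical character at C1 and C3 to pass straight into the pi system. The forecaster argued that the long conjugated product should keep the barrier down. The pyridine ring should ease the saddle point through conjugation with the new double bond at C1. For the overall energy, the forecaster reasoned that two strong carbon-sulfur bonds would be traded for conjugation alone. It concluded that the loss of sulfur dioxide should cost energy.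

How high is the climb? Unless something else is named, an energy here is an electronic energy at ωB97M-V/def2-TZVP on geometries from B3LYP-D3(BJ)/def2-SVP in the gas phase, and a barrier is counted from the reactant at its lowest located minimum. The calculation gives a barrier in electronic energy above the reactant at its lowest located minimum at ωB97M-V/def2-TZVP//B3LYP-D3(BJ)/def2-SVP in the gas phase that comes to 38.2 kcal/mol. On the height of the climb, the blind forecast of 28.0 kcal/mol for the barrier in electronic energy above the reactant at its lowest located minimum at ωB97M-V/def2-TZVP//B3LYP-D3(BJ)/def2-SVP in the gas phase lies 10.2 kcal/mol under the calculated value.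

Where does the count start? Starting at the minimum at the reactant end of the path gives a barrier in electronic energy above the minimum at the reactant end of the path at ωB97M-V/def2-TZVP//B3LYP-D3(BJ)/def2-SVP in the gas phase that comes to 38.2 kcal/mol.

Next, the same geometries at other levels. With the saddle point and the minima on both sides kept as optimised at B3LYP-D3(BJ)/def2-SVP, the barrier in electronic energy above the reactant at its lowest located minimum in the gas phase comes to 21.2 kcal/mol at B3LYP-D3(BJ)/def2-SVP, 32.0 kcal/mol at M06-2X/6-311+G(d,p), 32.4 kcal/mol at ωB97X-D/6-311+G(d,p) and 38.2 kcal/mol at ωB97M-V/def2-TZVP. Measured against the geometry's own level, going from B3LYP-D3(BJ)/def2-SVP to M06-2X/6-311+G(d,p)//B3LYP-D3(BJ)/def2-SVP, in electronic energy in the gas phase, raises the barrier, counted from the reactant at its lowest located minimum, by 10.8 kcal/mol. Going from B3LYP-D3(BJ)/def2-SVP to ωB97X-D/6-311+G(d,p)//B3LYP-D3(BJ)/def2-SVP, in electronic energy in the gas phase, raises the barrier, counted from the reactant at its lowest located minimum, by 11.2 kcal/mol.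

Continuum solvent comes last. Going from the gas phase to a conductor-like polarizable continuum model of acetonitrile at B3LYP-D3(BJ)/def2-SVP, in electronic energy, moves the barrier, counted from the reactant at its lowest located minimum, by 0.6 kcal/mol, which counts as about the same. Going from the gas phase to the SMD (solvation model based on density) continuum model of acetonitrile at B3LYP-D3(BJ)/def2-SVP, in electronic energy, moves the barrier, counted from the reactant at its lowest located minimum, by 0.8 kcal/mol, which counts as about the same. Going from the gas phase to a conductor-like polarizable continuum model of toluene at B3LYP-D3(BJ)/def2-SVP, in electronic energy, moves the barrier, counted from the reactant at its lowest located minimum, by 0.4 kcal/mol, which counts as about the same. Going from the gas phase to the SMD (solvation model based on density) continuum model of toluene at B3LYP-D3(BJ)/def2-SVP, in electronic energy, moves the barrier, counted from the reactant at its lowest located minimum, by 0.5 kcal/mol, which counts as about the same.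

Now where the step leads. The step has a reaction energy in electronic energy between the minima at the two ends of the path at B3LYP-D3(BJ)/def2-SVP in the gas phase that comes to 10.5 kcal/mol. It also has a reaction energy in electronic energy between the minima at the two ends of the path at ωB97M-V/def2-TZVP//B3LYP-D3(BJ)/def2-SVP in the gas phase that comes to 21.5 kcal/mol. The two sides show a reaction energy in electronic energy between the separate, relaxed molecules of the two sides at ωB97M-V/def2-TZVP//B3LYP-D3(BJ)/def2-SVP in the gas phase that comes to 23.5 kcal/mol. The blind forecast of 10.0 kcal/mol for the reaction energy in electronic energy between the separate, relaxed molecules of the two sides at ωB97M-V/def2-TZVP//B3LYP-D3(BJ)/def2-SVP in the gas phase lies 13.5 kcal/mol under the calculated value.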